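Bonds to make and break, by label, in `CC(C)[C@H]1C[C@H:6]1[OH:1]>>CC(C)[C@H]1C[C:6]1=[O:1].[H][H]`: H6-H1 forms, C6-H6 and O1-H1 break, and C6-O1 rises to a double bond. The class of this step gathers steps that start from one molecule, drawn from two public data sets and recomputed alike, in each of which, as here, a hydrogen-hydrogen bond forms, a carbon-hydrogen bond breaks, a hydrogen-oxygen bond breaks and a carbon-oxygen single bond becomes a double bond. Of a structure only the changing bonds, and which of them have an atom in common, decide on membership; 9 non-hydrogen atoms is the largest member's size.

The reactant is a cyclopropanol, with a three-membered ring of carbons. C6 is one of these and a stereocentre as drawn. It bears H6 and the hydroxy oxygen O1, and its two remaining bonds are ring bonds, one to a methylene carbon and one to the neighbouring ring carbon. That neighbour is also a stereocentre and carries an isopropyl group and one hydrogen. O1 bears H1. H6 and H1 start on adjacent atoms, C6 and O1, joined by one bond. The molecule is neutral, with no charge drawn anywhere. At the saddle point the reacting atoms C6, O1, H1 and H6 form a ring of four atoms. New in the products are a ketone carbonyl in the three-membered ring, giving a cyclopropanone, and a hydrogen molecule made of H1 and H6. C6 now bears O1 and its two ring neighbours and is no longer a stereocentre, and O1 bears C6 alone.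

Electronic energies in the gas phase, barriers from the minimum at the reactant end of the path; both levels on geometries from B3LYP-D3(BJ)/def2-SVP. At B3LYP-D3(BJ)/def2-SVP this step's barrier is 93.5 kcal/mol, at ωB97M-V/def2-TZVP 95.9 kcal/mol: a move by +2.4 kcal/mol. Eight of ten of the 106 steps of its class computed alike show a move between +1.9 kcal/mol and +5.4 kcal/mol, with a median of +2.6 kcal/mol: this step lies inside that span. A median move of +2.6 kcal/mol is less than the scatter around it: the allowance counts for more than the median; the barrier at ωB97M-V/def2-TZVP of a next step computed alike is estimated by its barrier at B3LYP-D3(BJ)/def2-SVP with the class's median added, give or take 2.8 kcal/mol: of the steps counted, eight of ten or more bear that out. This step's own barriers, 93.5 kcal/mol at B3LYP-D3(BJ)/def2-SVP and 95.9 kcal/mol at ωB97M-V/def2-TZVP, differ by 2.4 kcal/mol; the class's median added gives a sum of 96.1 kcal/mol, 0.2 kcal/mol away: within the allowance. This step is one of the 106 steps counted.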